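`CC[C@@H:5](C(F)(F)F)[C:9](=O)[CH:6]=[N+:7]=[N-:3]`

Notes to self, one step, read off the drawing. C5 carries an ethyl group, a trifluoromethyl group and a hydrogen, and its fourth bond goes to the carbonyl carbon C9. C9 holds the oxygen and C6. C6 carries a hydrogen and the diazo group: N7 in the middle with the formal plus charge, N3 at the end with the formal minus charge. The whole reaction as drawn: `CC[C@@H:5](C(F)(F)F)[C:9](=O)[CH:6]=[N+:7]=[N-:3]>>CC[C@@H:5](C(F)(F)F)[CH:6]=[C:9]=O.[N:7]#[N:3]`

As drawn, from left to right, this step is a Wolff rearrangement.

Now the two sides, atom by atom. On the right C5 is joined to C6, and C9 is bonded to just two atoms, C6 and the oxygen. So C5-C6 forms, C5-C9 breaks and C6-N7 breaks: one bond forms and two break. C9-C6 rises to a double bond, and N7-N3 rises to a triple bond. The two nitrogens leave as `[N:7]#[N:3]`, and the organic part is `CC[C@H:5]([CH:6]=[C:9]=O)C(F)(F)F`. C6 is the atom where the two events meet: it gives up N7 and takes on C5. C5 keeps its ethyl group, its trifluoromethyl group and its hydrogen on both sides of the arrow, so the unit that changes partner is C5 with those three substituents, going from C9 to the neighbouring C6. No bond inside the ethyl or trifluoromethyl group changes, and C5 and C6 each hold one hydrogen on both sides.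

Bookkeeping before any numbers. For everything below, energies are given in electronic energy at B3LYP-D3(BJ)/def2-SVP in the gas phase, unless something else is named, and a barrier is counted from the minimum at the reactant end of the path. Also, by bond order is meant the Wiberg bond order in the IAO basis, by charge the IAO charge.

What is open? Where along the path does the transition state lie, and how high is it? Do the bonds change together or one after the other? How many stages does the path have? And what is the energy of the step between its two ends?

I keep my eye on three distances: C5 to C6, C5 to C9, C6 to N7. In the calculation, at 2% of the stretch of the path in which the bonds change the electronic energy at B3LYP-D3(BJ)/def2-SVP in the gas phase is 18.3 kcal/mol above the minimum at the reactant end of the path, with C5-C6 at 2.55 Å (bond order 0.01), C5-C9 at 1.56 Å (0.92), C6-N7 at 1.52 Å (1.11).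

Then the top of the climb. The transition state comes at 41% of the stretch of the path in which the bonds change, and judged by how far the bond changes have come, the transition state is central. Getting over it costs a barrier of 44.3 kcal/mol in electronic energy above the minimum at the reactant end of the path at B3LYP-D3(BJ)/def2-SVP in the gas phase, with a barrier of 34.0 kcal/mol in electronic energy above the minimum at the reactant end of the path at ωB97M-V/def2-TZVP//B3LYP-D3(BJ)/def2-SVP in the gas phase right beside it.

Next, the sequence among the bonds. Along the path C5-C6 lags behind C6-N7, and along the path C6-N7 changes before C5-C9. To keep it in numbers, C6-N7 is half changed at 18% of the stretch of the path in which the bonds change, C5-C9 is half changed at 62% of that stretch, and C5-C6 is half changed at 65% of that stretch. As for the stages, the path has a single stage.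

Now the other side of the saddle point, with the same three distances to read. Along the computed path, at 97% of the stretch of the path in which the bonds change the electronic energy at B3LYP-D3(BJ)/def2-SVP in the gas phase is 0.5 kcal/mol below the minimum at the reactant end of the path, with C5-C6 at 1.59 Å (bond order 0.89), C5-C9 at 2.14 Å (0.09), C6-N7 at 2.93 Å (0.00). At 97% of that stretch the path is not yet at its end: the energy there lies 24.2 kcal/mol above the minimum at the product end of the path. The step carries a -24.7 kcal/mol reaction energy in electronic energy between the minima at the two ends of the path at B3LYP-D3(BJ)/def2-SVP in the gas phase. With the geometries unchanged, a better level, ωB97M-V/def2-TZVP, gives this step a reaction energy of -35.9 kcal/mol.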